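A: Look at the reactants as drawn. The amino reactant `C[CH:4](C)[C:8](C)(C)[NH:6][CH2:5]N` and the hydrogen reactant `[CH3:5][NH:6][C:8](C)(C)[CH:4](C)C` share one skeleton: the quaternary carbon C8 carries two methyl groups, an isopropyl group through C4, and the nitrogen N6, and N6 is joined to C5. The amino member has an amino group on C5, and the hydrogen member has a hydrogen in that place.

B: Where does that group sit relative to the reacting atoms?

A: On a reacting atom. The C5-H5 bond breaks, the C4-H5 bond forms, and the C8-C4 bond breaks. Propane leaves, and the remaining fragment is drawn with a positive N6 and a negative C8. C8 stands two bonds from C5, through N6.

B: What would one expect the amino group to do?

A: The forecaster reasoned that the second nitrogen would donate its lone pair and share the forming positive charge. It expected that sharing to lower the transition state. It thought the amino group would also weaken the C5-H5 bond as the hydrogen leaves. The forecaster assumed the end at C8 would offer no offsetting effect. It reasoned that more stable products on the amino side would pull the barrier down further. The forecaster concluded that the amino member would have the lower barrier, and it guessed the size of the gap. The level is ωB97M-V/def2-TZVP//B3LYP-D3(BJ)/def2-SVP in the gas phase and the energies are given in electronic energy, unless something else is named; a barrier is counted from the minimum at the reactant end of the path. On the order of the two members, the blind forecast that the amino member would have the lower barrier does not hold: the barrier in electronic energy above the minimum at the reactant end of the path at ωB97M-V/def2-TZVP//B3LYP-D3(BJ)/def2-SVP in the gas phase for the amino member, 84.4 kcal/mol, is higher than that for the hydrogen member, 79.8 kcal/mol. As for the size of the difference, the blind forecast of 9.0 kcal/mol for the gap by which the amino member would lie below the other, both barriers taken in electronic energy above the minimum at the reactant end of the path at ωB97M-V/def2-TZVP//B3LYP-D3(BJ)/def2-SVP in the gas phase, came out 13.6 kcal/mol too large.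

B: Put from one member to the other?

A: The barrier in electronic energy above the minimum at the reactant end of the path at ωB97M-V/def2-TZVP//B3LYP-D3(BJ)/def2-SVP in the gas phase of the amino member lies 4.6 kcal/mol above that of the hydrogen member.

B: Now the transition states. The group stands on C5. The next bond to ask about is C5-H5, beside C8-C4. How far has each come?

A: By bond order is meant the Wiberg bond order in the IAO basis, at B3LYP-D3(BJ)/def2-SVP. At the transition state of the amino member, C5-H5 is less advanced than C8-C4.

B: And in the hydrogen member?

A: C8-C4 is further along than C5-H5 at the transition state of the hydrogen member.

B: What of the third bond, C4-H5, and the evenness of the changes overall?

A: Setting the members side by side, the two members are about the same in the mean share of their change in bond order that the three forming and breaking bonds have made, the share of its change in bond order that C4-H5 has made, the share of its change in bond order that C8-C4 has made, the share of its change in bond order that C5-H5 has made and the synchronicity, all at the transition state. The transition state is central in both members.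

B: Where does the step end?

A: With propane gone, the reaction energy in electronic energy between the minima at the two ends of the path at ωB97M-V/def2-TZVP//B3LYP-D3(BJ)/def2-SVP in the gas phase for the hydrogen member, 44.1 kcal/mol, is lower than that for the amino member, 51.0 kcal/mol. At this level and between these minima, the forecaster's guess of more stable products on the amino side does not hold.

B: And the barriers at the level of the geometries?

A: The amino member has a barrier of 72.8 kcal/mol in electronic energy above the minimum at the reactant end of the path at B3LYP-D3(BJ)/def2-SVP in the gas phase for the amino member. The hydrogen member shows a barrier of 70.3 kcal/mol in electronic energy above the minimum at the reactant end of the path at B3LYP-D3(BJ)/def2-SVP in the gas phase for the hydrogen member.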